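What does the drawing actually settle? Here is the step: `COC(=O)C[N:9]=[N+:4]=[N-:7].c1coc([C:5]#[CH:6])n1>>COC(=O)C[n:9]1[n:4][n:7][c:5](-c2ncco2)[cH:6]1`. In `COC(=O)C[N:9]=[N+:4]=[N-:7]`, N9 carries a methylene group that leads on to the methyl ester, N4 stands in the middle of the nitrogen chain and N7 stands at its end. In `[CH:6]#[C:5]c1ncco1`, C5 bears the oxazole ring and C6 bears a hydrogen. Two bonds form, N9-C6 and N7-C5. The product `COC(=O)Cn1cc(-c2ncco2)nn1` holds a new five-membered ring.

The step drawn here, read from left to right, is a 1,3-dipolar cycloaddition of an azide to an alkyne.

What could one expect from these structures alone? The forecaster judged that the ester one carbon away from N9 would do little to the azide's reactivity. The forecaster reasoned that the oxazole would polarise the triple bond and that pairing C6 with N9 and C5 with N7 should lower the barrier a little. The forecaster expected a price for bending the azide and distorting the alkyne, with the strength of the triple bond only partly repaid at the transition state. For the overall energy, the forecaster reasoned that one carbon-carbon pi bond and one nitrogen-nitrogen pi bond would be traded for two new bonds. It expected the new ring and its conjugation with the oxazole to add further stabilisation.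

Before any number can be trusted, what exactly is being counted? Here, barriers are counted from the separated molecules; unless something else is named they are given in electronic energy, in the gas phase, at ωB97M-V/def2-TZVP//B3LYP-D3(BJ)/def2-SVP. For the saddle point, the calculation arrives at a barrier in electronic energy above the separated molecules at ωB97M-V/def2-TZVP//B3LYP-D3(BJ)/def2-SVP in the gas phase that comes to 19.3 kcal/mol. The blind forecast of 24.0 kcal/mol for the barrier in electronic energy above the separated molecules at ωB97M-V/def2-TZVP//B3LYP-D3(BJ)/def2-SVP in the gas phase was 4.7 kcal/mol too high.

Is bare electronic energy the quantity one wants, though? Vibrational zero-point energy brings a barrier in electronic energy with zero-point energy above the separated molecules at ωB97M-V/def2-TZVP//B3LYP-D3(BJ)/def2-SVP in the gas phase that comes to 20.1 kcal/mol.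

The enthalpy of activation is the difference in enthalpy between the transition state and the separated reactants, which takes in zero-point and thermal energy and the pressure-volume term.

Here the calculation has a barrier in enthalpy above the separated molecules at ωB97M-V/def2-TZVP//B3LYP-D3(BJ)/def2-SVP in the gas phase that comes to 19.8 kcal/mol. And what of free energy? The harmonic treatment yields a barrier in free energy (harmonic, 1 atm) above the separated molecules at ωB97M-V/def2-TZVP//B3LYP-D3(BJ)/def2-SVP in the gas phase that comes to 32.4 kcal/mol. Handling the low modes by Grimme's scheme yields a barrier in free energy (low modes after Grimme, 1 atm) above the separated molecules at ωB97M-V/def2-TZVP//B3LYP-D3(BJ)/def2-SVP in the gas phase that comes to 33.7 kcal/mol. The choice of standard state must be named too: the harmonic treatment then comes to a barrier in free energy (harmonic, 1 M) above the separated molecules at ωB97M-V/def2-TZVP//B3LYP-D3(BJ)/def2-SVP in the gas phase that comes to 30.5 kcal/mol. Grimme's scheme on that footing brings a barrier in free energy (low modes after Grimme, 1 M) above the separated molecules at ωB97M-V/def2-TZVP//B3LYP-D3(BJ)/def2-SVP in the gas phase that comes to 31.8 kcal/mol.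

Does the choice of functional and basis set matter as well? On the geometries optimised at B3LYP-D3(BJ)/def2-SVP, the saddle point's and those of the minima on both sides, the barrier in electronic energy above the separated molecules in the gas phase comes to 13.3 kcal/mol at B3LYP-D3(BJ)/def2-SVP, 13.2 kcal/mol at PBE0-D3(BJ)/def2-SVP, 19.3 kcal/mol at ωB97X-D/6-311+G(d,p) and 19.3 kcal/mol at ωB97M-V/def2-TZVP. Measured against the geometry's own level, going from B3LYP-D3(BJ)/def2-SVP to PBE0-D3(BJ)/def2-SVP//B3LYP-D3(BJ)/def2-SVP, in electronic energy in the gas phase, moves the barrier, counted from the separated molecules, by 0.1 kcal/mol, which counts as about the same. In the same comparison, going from B3LYP-D3(BJ)/def2-SVP to ωB97X-D/6-311+G(d,p)//B3LYP-D3(BJ)/def2-SVP, in electronic energy in the gas phase, raises the barrier, counted from the separated molecules, by 6.0 kcal/mol.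

How much does a continuum medium matter? Going from the gas phase to a conductor-like polarizable continuum model of acetonitrile at B3LYP-D3(BJ)/def2-SVP, in electronic energy, raises the barrier, counted from the separated molecules, by 3.0 kcal/mol. Going from the gas phase to the SMD (solvation model based on density) continuum model of acetonitrile at B3LYP-D3(BJ)/def2-SVP, in electronic energy, raises the barrier, counted from the separated molecules, by 1.7 kcal/mol. Going from the gas phase to a conductor-like polarizable continuum model of toluene at B3LYP-D3(BJ)/def2-SVP, in electronic energy, raises the barrier, counted from the separated molecules, by 1.7 kcal/mol. Going from the gas phase to the SMD (solvation model based on density) continuum model of toluene at B3LYP-D3(BJ)/def2-SVP, in electronic energy, moves the barrier, counted from the separated molecules, by 0.4 kcal/mol, which counts as about the same.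

Where, finally, does the step lead? The path ends with a -68.4 kcal/mol reaction energy in electronic energy between the minima at the two ends of the path at B3LYP-D3(BJ)/def2-SVP in the gas phase. Its two ends also carry a -71.8 kcal/mol reaction energy in electronic energy between the minima at the two ends of the path at ωB97M-V/def2-TZVP//B3LYP-D3(BJ)/def2-SVP in the gas phase. The separated species show a -78.0 kcal/mol reaction energy in electronic energy between the separate, relaxed molecules of the two sides at ωB97M-V/def2-TZVP//B3LYP-D3(BJ)/def2-SVP in the gas phase. The blind forecast of -56.0 kcal/mol for the reaction energy in electronic energy between the separate, relaxed molecules of the two sides at ωB97M-V/def2-TZVP//B3LYP-D3(BJ)/def2-SVP in the gas phase was 22.0 kcal/mol too high.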